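In the reactant `O=C[c:6]1ccc[c:8]([O:4][CH2:2][CH:5]=[CH2:7])[cH:10]1` an allyl group hangs on the ether oxygen O4, which is bonded to the ring carbon C8. The allyl chain runs from the methylene carbon C2 through C5 to the terminal methylene carbon C7. Next to C8 in the ring stands C10, which bears a hydrogen, and on the other side of C10 stands C6, which carries the formyl group. C10 thus lies between the carbon that holds the ether oxygen and the carbon that holds the aldehyde. In the product `O=C[C:6]1=CC=C[C:8](=[O:4])[C@H:10]1[CH2:7][CH:5]=[CH2:2]` the allyl group is attached to C10 through C7, and O4 has become a carbonyl oxygen on C8. As drawn, C10-C7 forms and O4-C2 breaks. C8-O4 rises to a double bond, C2-C5 rises to a double bond, and C5-C7 drops to a single bond. The atoms O4, C2, C5, C7, C10 and C8 make up a ring of six at the transition state, in the boat shape, while C6 stands outside that ring.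

What would one expect from these structures alone? The forecaster reasoned that a shift of this pericyclic kind should run in a single stage, with both sigma bonds changing in the same transition state. The forecaster mistakenly thought the bond to oxygen weaker than the new carbon-carbon bond, which is in fact the weaker of the two, and it reasoned that an oxygen on its way to a carbonyl should let the cleavage of O4-C2 come before the closure of C10-C7. The forecaster judged the dienone less stable than the ether, so the transition state was expected to be late. For the barrier, the forecaster assumed a usual value for rearrangements of allyl aryl ethers, and it reasoned that the boat shape and the formyl group on the ring should each add to it.

Two conventions are needed for the path: energies are given in electronic energy at B3LYP-D3(BJ)/def2-SVP in the gas phase, unless something else is named, and a barrier is counted from the minimum at the reactant end of the path, and by bond order is meant the Wiberg bond order in the IAO basis, by charge the IAO charge.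

The place to look near the reactant end is the gap between C7 and C10 and the ether bond at C2: at 4% of the stretch of the path in which the bonds change the electronic energy at B3LYP-D3(BJ)/def2-SVP in the gas phase is 16.5 kcal/mol above the minimum at the reactant end of the path, with C10-C7 at 2.64 Å (bond order 0.03), O4-C2 at 1.54 Å (0.84). What to look at next is the top of the profile, where the calculation finds a 36.5 kcal/mol barrier in electronic energy above the minimum at the reactant end of the path at B3LYP-D3(BJ)/def2-SVP in the gas phase; on the same geometries the second level gives a 43.5 kcal/mol barrier in electronic energy above the minimum at the reactant end of the path at ωB97M-V/def2-TZVP//B3LYP-D3(BJ)/def2-SVP in the gas phase. On the height, the blind forecast of 39.0 kcal/mol for the barrier in electronic energy above the minimum at the reactant end of the path at B3LYP-D3(BJ)/def2-SVP in the gas phase lies 2.5 kcal/mol over the calculated value. Where on the path does this maximum lie? The transition state comes at 55% of the stretch of the path in which the bonds change. The blind forecast that the transition state would be late does not hold: judged by how far the bond changes have come, the transition state is central.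

Beyond the top the same two contacts remain the ones to watch, now near the product end: at 97% of the stretch of the path in which the bonds change the electronic energy at B3LYP-D3(BJ)/def2-SVP in the gas phase is 23.5 kcal/mol above the minimum at the reactant end of the path, with C10-C7 at 1.70 Å (bond order 0.84), O4-C2 at 2.50 Å (0.03).

There remains the question of how the two sigma bonds are timed. O4-C2 reaches half of its change at 38% of the stretch of the path in which the bonds change, whereas C10-C7 reaches half of its change at 64% of that stretch. Concerning the sequence, the blind forecast that O4-C2 would change before C10-C7 along the path holds: along the path O4-C2 changes before C10-C7. As to the number of stages, the forecast that the path would run in one stage holds: the path runs in one stage.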